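A: The forecaster could see the structures, the bonds that change, the level, the medium and what was asked, and it could see no number of the calculation.

B: Then write the step down.

A: Here it is: `CC[C@@H:4]([CH2:6]C(F)F)[O:1][C:7](SC)=[S:9]>>CC/[CH:4]=[CH:6]/C(F)F.CS[C:7](=[O:1])[SH:9]`

A: As drawn, from left to right, this step is a Chugaev elimination.

B: Read the reactant for me, atom by atom.

A: C4 carries the ethyl group and O1. O1 is bonded to C7, and C7 holds a doubly bonded S9 beside a methylthio group. C6 is the neighbouring carbon, and it carries H6 and the difluoromethyl group.

B: Which bonds change?

A: H6-S9 forms, H6-C6 breaks and C4-O1 breaks. C6-C4 rises to a double bond, O1-C7 rises to a double bond and C7-S9 drops to a single bond. The reacting atoms C4, O1, C7, S9, H6 and C6 form a ring of six atoms. One product is the trans alkene with the ethyl group on C4 and the difluoromethyl group on C6. In the other product, C7 is doubly bonded to O1 and S9 carries the former H6.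

B: How did the forecaster read that ring?

A: The forecaster reasoned that S9 would act as an internal base. It pictured S9 pulling H6 off C6 with C4 letting go of O1 in one cyclic arrangement.

B: What would that mean for the carbon-oxygen bond?

A: The forecaster reasoned that a partial positive charge would build at C4 as that bond stretched. It expected the ethyl group to stabilize that charge. It expected C4-O1 to be stretched considerably at the saddle.

B: And the bond to the travelling hydrogen?

A: The forecaster thought the difluoromethyl group would make H6 more acidic and ease its transfer to sulfur. It thought S9 would be a weak base and that the hydrogen would travel fairly far. It expected a lengthened H6-C6 at the saddle.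

B: How high a climb, and what sort of saddle?

A: The forecaster argued that the ring would need a nearly planar geometry. It reasoned that two single bonds would break with limited compensation at the transition state. It thought entropy would help slightly in a unimolecular step. It expected a central transition state.

B: Then the calculation. Start with the energy.

A: Here the level is M06-2X/def2-TZVP//B3LYP-D3(BJ)/def2-SVP in the gas phase, energies are told in free energy (harmonic, 1 M) and a barrier is measured from the reactant at its lowest located minimum, save where something else is named. The calculation gives a 37.5 kcal/mol barrier above the reactant at its lowest located minimum, in free energy (harmonic, 1 M) at M06-2X/def2-TZVP//B3LYP-D3(BJ)/def2-SVP in the gas phase. The blind forecast of 36.0 kcal/mol for the barrier in free energy (harmonic, 1 M) above the reactant at its lowest located minimum at M06-2X/def2-TZVP//B3LYP-D3(BJ)/def2-SVP in the gas phase turned out 1.5 kcal/mol too low, which counts as a hit.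

B: And the balance of the whole step?

A: For that, the computed value is a reaction energy that comes to -2.6 kcal/mol between the separate, relaxed molecules of the two sides, in free energy (harmonic, 1 M) at M06-2X/def2-TZVP//B3LYP-D3(BJ)/def2-SVP in the gas phase.

B: What moves at the saddle point?

A: The optimised structure has a single imaginary frequency of 508i cm-1. Of the stretching of the three forming and breaking bonds in the imaginary mode, H6-S9 makes up 49%; of the stretching of the three forming and breaking bonds in the imaginary mode, H6-C6 makes up 42%; of the stretching of the three forming and breaking bonds in the imaginary mode, C4-O1 makes up 9%.

B: Take the lengths, beginning at the hydrogen.

A: The path opens with an H6-C6 distance of 1.10 Å at the reactant end of the path and arrives at an H6-C6 distance of 1.27 Å at the transition state. The forecast of 1.35 Å for H6-C6 turned out 0.08 Å too long, which counts as a hit.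

B: The carbon-oxygen bond?

A: Here the path carries a C4-O1 distance of 1.46 Å at the reactant end of the path into a C4-O1 distance of 2.14 Å at the transition state. The forecast of 2.05 Å for C4-O1 turned out 0.09 Å too short, which counts as a hit.

B: And the sulfur side of the transfer?

A: The transition state has an H6-S9 distance of 1.76 Å, and the path ends with an H6-S9 distance of 1.35 Å at the product end of the path.

B: What about the bonding at the saddle?

A: By bond order is meant the Wiberg bond order in the IAO basis, by charge the IAO charge, at B3LYP-D3(BJ)/def2-SVP. At the saddle point stand an H6-C6 bond order of 0.54 at the transition state, an H6-S9 bond order of 0.36 and a C4-O1 bond order of 0.26. Elsewhere in the ring stand a C6-C4 bond order of 1.32, an O1-C7 bond order of 1.55 and a C7-S9 bond order of 1.26.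

B: Set the two breaking bonds side by side.

A: The bond order of H6-C6 at the transition state, 0.54, is larger than that of C4-O1, 0.26. At the oxygen of the breaking bond, the path begins with O1 with a charge of -0.31 e at the reactant end of the path and arrives at O1 with a charge of -0.43 e at the transition state.

B: How far has each bond come?

A: H6-C6 has covered 42% of the way to its product bond order; H6-S9 has covered 38% of the way to its product bond order; C4-O1 has covered 71% of the way to its product bond order. C4-O1 is further along than H6-C6 at the transition state, and at the transition state, C4-O1 is further along than H6-S9. Also, at the transition state, H6-C6 and H6-S9 are about equally far along. The three bonds show a synchronicity of 0.79 at the transition state. The three forming and breaking bonds have made 50% of their change in bond order on average at the transition state, and the path has a single stage.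

B: So where does the saddle lie?

A: The blind forecast that the transition state would be central holds: the transition state is central.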